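On seeing the open chain, the forecaster thought of a ring closure in which six electrons move at once. What can be read off the drawing before any reasoning? The reactant `Fc1cc(F)cc([C:8](/[CH:4]=[CH:6]\[CH:2]=[CH2:9])=[CH2:5])c1` carries three double bonds in a row, running from C5 through C8, C4, C6 and C2 to C9. The difluorophenyl group stands on C8. The product `Fc1cc(F)cc([C:8]2=[CH:4][CH:6]=[CH:2][CH2:9][CH2:5]2)c1` has a six-membered ring with two double bonds. C9-C5 forms. C2-C6 rises to a double bond, and C4-C8 rises to a double bond. C9-C2 drops to a single bond, and so do C6-C4 and C8-C5.

How high would the climb be? The forecaster reasoned that the aryl group stands on an inner carbon of the chain and not on an end. It reasoned that such a group carries nothing that would polarise the new bond. The barrier should therefore stay near that of the unsubstituted chain, the forecaster argued, and it expected the aryl group to take something off that value. How long would the new bond be at the top? The forecaster pictured a saddle point in which the two ends are still apart, while the bonds of the chain would have evened out among themselves. Where on the path would the saddle point lie? The forecaster judged that the closure should release energy and that the changes in the chain would be partly done, so it committed to a central transition state.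

What has to be known first is whether the saddle point is a proper one. The optimised structure shows a single imaginary frequency of 530i cm-1. Next comes the distance between the two ends. At the top of the path the calculation finds C9-C5 at 2.27 Å at the transition state. The closed ring has C9-C5 at 1.53 Å at the product end of the path. On that distance, the blind forecast of 2.15 Å for C9-C5 at the transition state came out 0.12 Å too short, which counts as a hit.

A length alone does not say how much bonding there is, so a measure of bonding is needed. Here the bond orders are of Wiberg's kind, in the IAO basis and the charges are IAO charges, at B3LYP-D3(BJ)/def2-SVP. By that measure the saddle point has C9-C5 with a bond order of 0.42 at the transition state, and C9-C5 has covered 41% of the way to its product bond order. What of the chain? Two of its bonds appear as C2-C6 with a bond order of 1.40 and C4-C8 with a bond order of 1.34. The other three appear as C9-C2 with a bond order of 1.50, C6-C4 with a bond order of 1.47 and C8-C5 with a bond order of 1.43. As for the sequence, along the path the bonds change in one stage. Is charge shifted between the ends? The computed charges show C9 with a charge of -0.27 e at the reactant end of the path and C5 with a charge of -0.28 e. At the top they show C9 with a charge of -0.26 e at the transition state and C5 with a charge of -0.27 e. Now the place of the saddle point on the path. The blind forecast that the transition state would be central holds: the transition state is central.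

Only the energies remain, and they need a convention: unless something else is named, an energy here is an electronic energy at ωB97M-V/def2-TZVP on geometries from B3LYP-D3(BJ)/def2-SVP in the gas phase, and a barrier is counted from the minimum at the reactant end of the path. How does the medium bear on the climb? In the model of toluene, going from the gas phase to a conductor-like polarizable continuum model of toluene at B3LYP-D3(BJ)/def2-SVP, in electronic energy, moves the barrier, counted from the reactant at its lowest located minimum, by 0.1 kcal/mol, which counts as about the same. In one model of acetonitrile, going from the gas phase to the SMD (solvation model based on density) continuum model of acetonitrile at B3LYP-D3(BJ)/def2-SVP, in electronic energy, lowers the barrier, counted from the reactant at its lowest located minimum, by 1.2 kcal/mol. What does the closure yield overall? The computed path ends with a -26.7 kcal/mol reaction energy in electronic energy between the minima at the two ends of the path at ωB97M-V/def2-TZVP//B3LYP-D3(BJ)/def2-SVP in the gas phase. How much hangs on the functional? On the geometries optimised at B3LYP-D3(BJ)/def2-SVP, the saddle point's and those of the minima on both sides, the barrier in electronic energy above the minimum at the reactant end of the path in the gas phase comes to 18.6 kcal/mol at B3LYP-D3(BJ)/def2-SVP, 19.1 kcal/mol at B3LYP/6-31G(d), 22.1 kcal/mol at M06-2X/6-311+G(d,p), 23.1 kcal/mol at ωB97X-D/def2-TZVP and 23.2 kcal/mol at ωB97M-V/def2-TZVP. For the height of the climb, the blind forecast of 28.0 kcal/mol for the barrier in electronic energy above the minimum at the reactant end of the path at ωB97M-V/def2-TZVP//B3LYP-D3(BJ)/def2-SVP in the gas phase came out 4.8 kcal/mol too high.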